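Which bonds, named by their atom labels, must you make and break in this reaction: `Fc1ccccc1[C:5]#[N+:4][S-:8].C[C:2](C)=[CH2:1]>>C[C:2]1(C)[C:5](c2ccccc2F)=[N:4][S:8][CH2:1]1`? The step drawn here, read from left to right, is a 1,3-dipolar cycloaddition of a nitrile sulfide to an alkene. On the left you have two molecules. The first, `Fc1ccccc1[C:5]#[N+:4][S-:8]`, is the nitrile sulfide: C5 carries a phenyl ring with a fluorine on the ring carbon next to the point of attachment, N4 bears a formal plus charge, and S8 bears a formal minus charge. The second, `[CH2:1]=[C:2](C)C`, is the alkene: C2 bears two methyl groups, and C1 is a methylene end. And on the right? One molecule, `C[C:2]1(C)[CH2:1][S:8][N:4]=[C:5]1c1ccccc1F`, with a five-membered ring of three carbons, one nitrogen and one sulfur. What is new on that side? You make C5-C2 and S8-C1, and these two new bonds close the ring. C5-C2 joins the carbon with the fluorophenyl ring to the carbon with the two methyl groups, which makes C2 a quaternary carbon. S8-C1 ties the sulfur to the methylene end. And what is gone? No bond breaks outright. C2-C1 drops to a single bond, and C5-N4, a triple bond on the left, is a double bond on the right. The formal charges on N4 and S8 are gone as well. In this class two molecules become one; a reaction energy here is the product side's energy less the reactant side's, taken between the separate, relaxed molecules of the two sides; a single level serves throughout, B3LYP-D3(BJ)/def2-SVP in the gas phase, for geometries and harmonic frequencies too. This step has an electronic reaction energy of -39.9 kcal/mol; with zero-point energy it stands at -36.0 kcal/mol: a correction of +3.9 kcal/mol. Zero-point energy is what vibrations hold even at absolute zero; one molecule made from two has more vibrations than the two had together. For the 22,029 computed steps of whatever class in which two molecules become one, the largest with 28 non-hydrogen atoms, the corrections have their median at +4.5 kcal/mol; +3.4 kcal/mol to +5.6 kcal/mol holds four in five; where no class is known, add 4.5 kcal/mol to the electronic reaction energy and keep a margin of 1.1 kcal/mol. That count is mostly of cycloadditions, though, and a whole class of any kind can lie outside its margin. Within the class, over 792 counted steps, the correction has its median at +3.8 kcal/mol; +3.3 kcal/mol to +4.6 kcal/mol holds four of five; the step told here stands inside that range. With the class known, add 3.8 kcal/mol to a further step's electronic reaction energy to get the one with zero-point energy, with a margin of 0.8 kcal/mol, as far as that range reaches from the median; a margin here is on the correction alone, not on the reaction energy's own accuracy. For this step the coarser estimate is -35.4 kcal/mol, the computed value -36.0 kcal/mol: 0.6 kcal/mol away, inside the coarser rule's margin of 1.1 kcal/mol. The class's rule, worked likewise: -39.9 kcal/mol plus 3.8 kcal/mol gives -36.1 kcal/mol, 0.1 kcal/mol from the computed -36.0 kcal/mol, inside the class's margin of 0.8 kcal/mol; the nearer estimate is the class's. B3LYP-D3(BJ)/def2-SVP puts this step's electronic reaction energy too high: on the same geometries ωB97M-V/def2-TZVP gives -48.3 kcal/mol.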